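`CC(=O)c1cn[c:9]([N:7]=[N+:8]=[N-:5])[n:4]c1`

As drawn, C9 carries the azide group, and right beside it in the ring sits N4. The azide is tied to C9 through N7; N8 is the middle nitrogen of the chain, with a formal plus charge, and N5 is the end nitrogen, with a formal minus charge. C9 stands between two ring nitrogens: N4 and a second one that carries no label. The other ring neighbour of N4 is a carbon with one hydrogen.

The reactant is `CC(=O)c1cnc(N=[N+]=[N-])nc1`, with the labels `CC(=O)c1cn[c:9]([N:7]=[N+:8]=[N-:5])[n:4]c1`. Its ring has six members, four carbons and two nitrogens. Apart from the azide, the one substituent is an acetyl group, whose carbonyl carbon is bonded straight to the ring. That ring carbon stands opposite the azide-bearing carbon, and a carbon with one hydrogen flanks it on each side. So the acetyl group sits on neither reacting atom.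

The molecule closes on itself: the end of the azide chain reaches round to the neighbouring ring nitrogen, and N4-N5 forms. Nothing leaves, and product and reactant are isomers. The whole step is `CC(=O)c1cn[c:9]([N:7]=[N+:8]=[N-:5])[n:4]c1>>CC(=O)c1cn[c:9]2[n:7][n:8][n:5][n:4]2c1`.

The product is `CC(=O)c1cnc2nnnn2c1`, with the labels `CC(=O)c1cn[c:9]2[n:7][n:8][n:5][n:4]2c1`. Its new ring has five members, one carbon and four nitrogens, and it is fused to the old six-membered ring. Going round the new ring, the atoms run C9, N7, N8, N5, N4, and C9 and N4 are the two fusion atoms. N4 now has three neighbours: C9, N5 and its ring carbon. The formal charges of the azide are gone from the drawing. The unlabelled ring nitrogen is still bonded to C9, and the acetyl group is still on its same ring carbon, now in the six-membered part of the fused system.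

38 reactions that we have computed ourselves make up a card of this reaction's class: each, as drawn, an azide-tetrazole ring closure, each with a path that joins its two ends; all of them start from a 2-azidopyrimidine with a group at position 5. At ωB97M-V/def2-TZVP//B3LYP-D3(BJ)/def2-SVP in the gas phase, all energies are electronic; a barrier counts from the minimum at the reactant end of the path. On the card the middle eight tenths of the barriers run from 23.9 kcal/mol to 24.5 kcal/mol, around a median of 24.2 kcal/mol. With each member left out in turn, the median of the others misses its barrier by 0.2 kcal/mol on the mean and comes within two kcal/mol for 100% of them. Left out in its turn, this reaction is given 24.2 kcal/mol. Computed for this reaction itself, the barrier is 24.0 kcal/mol. That lies at the lower edge of the span of the card's middle eight tenths. The estimate came out 0.2 kcal/mol too high, a miss about as large as the card's mean error of 0.2 kcal/mol. At the saddle point, N4-N5: between 1.93 Å and 1.94 Å in eight of ten of the card's reactions, 1.93 Å by the card's estimate, 1.94 Å in the calculation. The saddle point is early, judged by how far the bond changes have come.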